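What could the forecaster see? It had the drawn structures, the bonds that change, the level and the medium. What it lacked was every number of the calculation. The step, with labels on the reacting atoms, is drawn as `CC(=O)OCc1cccc[n:5]1.C[C:1](=[O:3])[O:8][OH:7]>>CC(=O)OCc1cccc[n+:5]1[O-:7].C[C:1]([OH:3])=[O:8]`.

As drawn, from left to right, this step is an oxidation of a pyridine at nitrogen to its N-oxide by a peracid.

Partner A is `CC(=O)OCc1cccc[n:5]1`, which bears N5, and partner B is `C[C:1](=[O:3])[O:8][OH:7]`, which bears C1, O3, H7, O7 and O8.

Partner A is a six-membered ring with one nitrogen. N5 is that nitrogen, and the ring carbon next to it bears a side chain with an ester group. In partner B, C1 carries O3 and O8, O8 is joined to O7, and O7 bears H7. As drawn, N5-O7 and H7-O3 are new bonds, while O7-H7 and O7-O8 are lost. In the acid that leaves, C1-O3 drops to a single bond and O8-C1 rises to a double bond.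

Three questions have to be answered: what the lengths of the breaking bonds are at the saddle point, how high the barrier stands, and what the transition state looks like.

The forecaster pictured a single concerted transfer of oxygen. It reasoned that the lone pair of N5 would attack O7 along the axis of the weak O7-O8 bond. The forecaster expected H7 to migrate from O7 to O3 within the peracid. It assumed a folded peracid in which H7 would already bridge O7 and O3, and it judged that this shift would cost little. The forecaster inferred that O7-H7 would be stretched slightly at the transition state. It reasoned that O7-O8 would by then have gone a good way toward breaking. The forecaster argued that a ring nitrogen should be a good nucleophile toward electrophilic oxygen, and it argued that a peracid should be an excellent oxygen donor. It expected the ester-bearing group beside N5 to weaken the nucleophile slightly, which should put the barrier a bit above that of the plain ring. The forecaster concluded that bond breaking and bond forming should have come equally far, so the transition state should be central.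

Does the calculation find a true saddle point between the two sides? The optimised structure has a single imaginary frequency of 387i cm-1. Which bonds move in that mode? O7-O8 makes up 49% of the stretching of the four forming and breaking bonds in the imaginary mode, and N5-O7 makes up 45% of the stretching of the four forming and breaking bonds in the imaginary mode.

What happens to the peroxide link? The path has an O7-O8 distance of 1.43 Å at the reactant end of the path and then an O7-O8 distance of 1.89 Å at the transition state. The forecast of 1.86 Å for O7-O8 was 0.03 Å too short, which counts as a hit.

And the bond from O7 to its hydrogen? Here the path has an O7-H7 distance of 1.00 Å at the reactant end of the path and then an O7-H7 distance of 1.01 Å at the transition state. The forecast of 1.08 Å for O7-H7 was 0.07 Å too long, which counts as a hit.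

What then of the two bonds that have to form? The optimised saddle point has an N5-O7 distance of 1.83 Å and an H7-O3 distance of 1.62 Å. Further on stand an N5-O7 distance of 1.28 Å at the product end of the path and an H7-O3 distance of 1.00 Å.

Geometry alone leaves the cost open, and any cost needs a convention: unless something else is named, an energy here is an electronic energy at ωB97M-V/def2-TZVP on geometries from B3LYP-D3(BJ)/def2-SVP in the gas phase and a barrier is counted from the separated molecules. What separates the two sides of the step? The computed figure is a reaction energy of -22.8 kcal/mol at ωB97M-V/def2-TZVP//B3LYP-D3(BJ)/def2-SVP in the gas phase, in electronic energy, between the separate, relaxed molecules of the two sides.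

How high is the pass between them, and how much does that height depend on the functional? With the saddle point and the minima on both sides kept as optimised at B3LYP-D3(BJ)/def2-SVP, the barrier in electronic energy above the separated molecules in the gas phase comes to 7.4 kcal/mol at B3LYP-D3(BJ)/def2-SVP, 20.7 kcal/mol at M06-2X/6-311+G(d,p), 23.5 kcal/mol at M06-2X/def2-TZVP, 11.5 kcal/mol at PBE0-D3(BJ)/def2-SVP and 19.5 kcal/mol at ωB97M-V/def2-TZVP. The blind forecast of 16.0 kcal/mol for the barrier in electronic energy above the separated molecules at ωB97M-V/def2-TZVP//B3LYP-D3(BJ)/def2-SVP in the gas phase was 3.5 kcal/mol too low.

What does a surrounding continuum do to the barrier? Going from the gas phase to a conductor-like polarizable continuum model of acetonitrile at B3LYP-D3(BJ)/def2-SVP, in electronic energy, lowers the barrier, counted from the separated molecules, by 3.0 kcal/mol. Is that figure tied to one continuum model? Going from the gas phase to the SMD (solvation model based on density) continuum model of acetonitrile at B3LYP-D3(BJ)/def2-SVP, in electronic energy, lowers the barrier, counted from the separated molecules, by 1.5 kcal/mol.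

Do the frontier orbitals single out a direction for the electrons? The gap from the HOMO of partner A to the LUMO of partner B at B3LYP-D3(BJ)/def2-SVP, 6.7 eV, and the gap from the HOMO of partner B to the LUMO of partner A at B3LYP-D3(BJ)/def2-SVP, 6.8 eV, are about the same.

The charges can be asked the same question, and the bonds can be asked how far they have come, once the terms are fixed: by bond order is meant the Wiberg bond order in the IAO basis, by charge the IAO charge, at B3LYP-D3(BJ)/def2-SVP. For the nitrogen the path runs from -0.24 e on N5 at the reactant end of the path to -0.05 e on N5 at the transition state. For O8 it runs from -0.19 e on O8 at the reactant end of the path to -0.39 e on O8 at the transition state.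

What do the bonds themselves look like at the saddle point? The bond order of O7-H7 at the transition state, 0.70, is larger than that of O7-O8, 0.45. The bond order of H7-O3 at the transition state, 0.16, is smaller than that of N5-O7, 0.48.

A bond order at one point needs its two ends beside it, and the last thing to ask is what share of each change is done. O7-O8 has made 54% of its change in bond order at the transition state, and N5-O7 has made 36% of its change in bond order. H7-O3 has made 22% of its change in bond order, and O7-H7 has made 3% of its change in bond order. The four forming and breaking bonds have made 28% of their change in bond order on average. The blind forecast that the transition state would be central does not hold: the saddle point is early.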